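A: Start from the drawing, `C=[C:3]([O:9][CH3:5])[N:1](N)N`. C3 is a vinylic carbon that carries a terminal methylene group, the methoxy oxygen O9 and the nitrogen N1. N1 bears two amino groups. The methyl carbon C5 hangs on O9.

B: And the products?

A: `N[N:1](N)[CH3:5]` and `C=[C:3]=[O:9]`. The methyl group ends up on nitrogen. C5-N1 forms, C5-O9 breaks, and N1-C3 breaks. C3-O9 rises to a double bond, which leaves the ketene fragment.

B: So N1, C3, O9 and C5 are all involved. How do they sit at the saddle point?

A: There the reacting atoms form a ring of four atoms. The saddle point and the minima on both sides were optimised at B3LYP-D3(BJ)/def2-SVP in the gas phase. The other levels are single points on those geometries.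

B: Then I have three questions. How high is the barrier? How does the number differ when the level is changed? What does the dispersion term do to it? Give me the convention before any energy.

A: Here it is: unless something else is named, an energy here is an electronic energy at B3LYP-D3(BJ)/def2-SVP in the gas phase, and a barrier is counted from the minimum at the reactant end of the path.

B: Take the dispersion term, then the two levels with the other basis set.

A: For the correction alone, at B3LYP-D3(BJ)/def2-SVP, in electronic energy, the D3(BJ) dispersion term lowers the barrier, counted from the minimum at the reactant end of the path, by 1.4 kcal/mol.

B: What comes next?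

A: According to the single points, in electronic energy in the gas phase, the change from B3LYP-D3(BJ)/def2-SVP to M06-2X/def2-TZVP//B3LYP-D3(BJ)/def2-SVP raises the barrier, counted from the minimum at the reactant end of the path, by 7.2 kcal/mol.

B: And the remaining one?

A: For that one, in electronic energy in the gas phase, the change from B3LYP-D3(BJ)/def2-SVP to ωB97M-V/def2-TZVP//B3LYP-D3(BJ)/def2-SVP raises the barrier, counted from the minimum at the reactant end of the path, by 3.6 kcal/mol.

B: Now the barriers themselves, starting from the geometry's own level.

A: The calculation finds a 57.7 kcal/mol barrier in electronic energy above the minimum at the reactant end of the path at B3LYP-D3(BJ)/def2-SVP in the gas phase.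

B: With the dispersion term left off?

A: That single point yields a 59.1 kcal/mol barrier in electronic energy above the minimum at the reactant end of the path at B3LYP/def2-SVP//B3LYP-D3(BJ)/def2-SVP in the gas phase.

B: The third level?

A: It comes out as a 64.8 kcal/mol barrier in electronic energy above the minimum at the reactant end of the path at M06-2X/def2-TZVP//B3LYP-D3(BJ)/def2-SVP in the gas phase.

B: And the fourth?

A: The methyl transfer has a 61.3 kcal/mol barrier in electronic energy above the minimum at the reactant end of the path at ωB97M-V/def2-TZVP//B3LYP-D3(BJ)/def2-SVP in the gas phase.

B: One molecule becomes two. Where does the product end of the path lie against the reactant end? Same order of levels, please.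

A: The optimised minima are separated by a reaction energy of 5.0 kcal/mol in electronic energy between the minima at the two ends of the path at B3LYP-D3(BJ)/def2-SVP in the gas phase.

B: Go on.

A: Next stands a reaction energy of 5.6 kcal/mol in electronic energy between the minima at the two ends of the path at B3LYP/def2-SVP//B3LYP-D3(BJ)/def2-SVP in the gas phase.

B: Then the two remaining levels.

A: The single points give a reaction energy of 6.3 kcal/mol in electronic energy between the minima at the two ends of the path at M06-2X/def2-TZVP//B3LYP-D3(BJ)/def2-SVP in the gas phase and a reaction energy of 4.4 kcal/mol in electronic energy between the minima at the two ends of the path at ωB97M-V/def2-TZVP//B3LYP-D3(BJ)/def2-SVP in the gas phase.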